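Bonds to make in `CC[C:8](C(=O)OC)=[N+:1]=[N-:9].c1cc([C:3]#[CH:7])co1>>CC[C@@:8]1(C(=O)OC)[N:1]=[N:9][CH:7]=[C:3]1c1ccoc1`: C8-C3 and N9-C7, with no bond broken outright. The step drawn here, read from left to right, is a 1,3-dipolar cycloaddition of a diazo compound to an alkyne. The diazo compound `CC[C:8](C(=O)OC)=[N+:1]=[N-:9]` has its reacting carbon C8 bonded to an ethyl group and to the carbonyl carbon of a methyl ester, and C8 is double-bonded to N1. N1 carries the formal plus charge; N9, at the end of the chain, carries the formal minus charge. The alkyne `c1cc([C:3]#[CH:7])co1` is terminal: C7 bears a hydrogen, and C3 bears a furan ring through a ring carbon that has no bond to the ring oxygen. C8-C3 joins the diazo carbon to the furan-bearing alkyne carbon, and N9-C7 joins the end nitrogen to the hydrogen-bearing one. These two new bonds close a five-membered ring in the product `CC[C@@:8]1(C(=O)OC)[N:1]=[N:9][CH:7]=[C:3]1c1ccoc1`, running C8, N1, N9, C7, C3. C8-N1 drops to a single bond. C3-C7, a triple bond in the alkyne, is a double bond in the product. Both formal charges are gone from N1 and N9. C8 now has four single bonds, to the ethyl group, the ester carbon, N1 and C3, and is drawn as a stereocentre of one configuration.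

Nothing was optimised in a solvent model: the gas-phase geometries are kept, and the energy in such a model is computed on them as they are; one level serves throughout, B3LYP-D3(BJ)/def2-SVP, and the energies are electronic; as its zero a barrier has the separated molecules. The barrier of this step is 14.1 kcal/mol in the gas phase, 14.9 kcal/mol in a conductor-like polarizable continuum model of toluene; that makes a shift of +0.8 kcal/mol. Looking at all 739 counted steps of this class, eight of ten shifts lie from +0.1 kcal/mol to +1.7 kcal/mol, around a median of +1.0 kcal/mol; this step belongs to those counted and lies within that span. Turning to a further step of this class, the barrier in the gas phase plus 1.0 kcal/mol serves as the estimate of the one in the conductor-like model of toluene, the margin being 0.9 kcal/mol (so far does the span reach from its median); the margin is on the shift alone, not on how true the continuum model is; at 0.9 kcal/mol the margin is over half of the median's 1.0 kcal/mol: the rule says which way the barrier shifts rather than how far. Taking this step as the case, 14.1 kcal/mol plus 1.0 kcal/mol is 15.1 kcal/mol; computed in the conductor-like model of toluene, the barrier is 14.9 kcal/mol, and that leaves 0.2 kcal/mol, inside the margin; the barrier in the gas phase, left as it is, lies 0.8 kcal/mol from the value computed in the conductor-like model of toluene.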